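How high is the barrier of the reaction `CS[C:8](=[S:7])[O:3][c:2]1ccc(C(C)C)cc1>>CS[C:8]([S:7][c:2]1ccc(C(C)C)cc1)=[O:3]`, and how far does that number differ from one level of theory to another?

C2-S7 has to form and C2-O3 has to break, so the ring carbon C2 leaves O3 and ends up on S7. The isopropyl group stands on the ring atom opposite C2 in the six-membered ring. C8 keeps its methylthio group and stays bonded to both O3 and S7. In the reactant, O3 is the single-bonded link between C2 and C8, and S7 is the double-bonded end on C8. In the product the two have traded places: S7 is the link and O3 is the double-bonded end. O3-C8 rises to a double bond and C8-S7 drops to a single bond. As drawn, from left to right, this step is a 1,3 shift of an aryl group from oxygen to sulfur in O-aryl thiono compounds.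

Three questions stand open. How high does the saddle point lie above the reactant? How much energy separates the product from the reactant? And how far do those two numbers differ between levels of theory on the same structures?

The saddle point and the minima on both sides were optimised at B3LYP-D3(BJ)/def2-SVP. This is the geometry's own level, and every other level below is a single point on those structures. The setting, unless another is named: electronic energy, B3LYP-D3(BJ)/def2-SVP, the gas phase, with a barrier measured from the reactant at its lowest located minimum. The saddle point stands at a 41.0 kcal/mol barrier in electronic energy above the reactant at its lowest located minimum at B3LYP-D3(BJ)/def2-SVP in the gas phase. The whole step, from reactant to product, comes out with a reaction energy of -13.4 kcal/mol in electronic energy between the reactant and the product, each at its lowest located minimum at B3LYP-D3(BJ)/def2-SVP in the gas phase.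

First one basis set after another: the functional stays as it was and only the basis set changes. The saddle point now has a 38.7 kcal/mol barrier in electronic energy above the reactant at its lowest located minimum at B3LYP-D3(BJ)/def2-TZVP//B3LYP-D3(BJ)/def2-SVP in the gas phase. The two ends of the step now give a reaction energy of -15.8 kcal/mol in electronic energy between the reactant and the product, each at its lowest located minimum at B3LYP-D3(BJ)/def2-TZVP//B3LYP-D3(BJ)/def2-SVP in the gas phase. With B3LYP-D3(BJ)/def2-SVP as the reference, B3LYP-D3(BJ)/def2-TZVP//B3LYP-D3(BJ)/def2-SVP gives a barrier, counted from the reactant at its lowest located minimum, that is 2.3 kcal/mol lower, in electronic energy in the gas phase.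

Next the functional changes while that basis set stays. Here the saddle point comes out with a 39.8 kcal/mol barrier in electronic energy above the reactant at its lowest located minimum at PBE0-D3(BJ)/def2-TZVP//B3LYP-D3(BJ)/def2-SVP in the gas phase. For the two ends of the step there is a reaction energy of -15.8 kcal/mol in electronic energy between the reactant and the product, each at its lowest located minimum at PBE0-D3(BJ)/def2-TZVP//B3LYP-D3(BJ)/def2-SVP in the gas phase. With B3LYP-D3(BJ)/def2-SVP as the reference, PBE0-D3(BJ)/def2-TZVP//B3LYP-D3(BJ)/def2-SVP gives a barrier, counted from the reactant at its lowest located minimum, that is 1.2 kcal/mol lower, in electronic energy in the gas phase.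

The remaining level returns to the basis set of the optimisation and takes another functional. The saddle point there shows a 45.3 kcal/mol barrier in electronic energy above the reactant at its lowest located minimum at ωB97X-D/def2-SVP//B3LYP-D3(BJ)/def2-SVP in the gas phase. Between reactant and product stands a reaction energy of -13.3 kcal/mol in electronic energy between the reactant and the product, each at its lowest located minimum at ωB97X-D/def2-SVP//B3LYP-D3(BJ)/def2-SVP in the gas phase. With B3LYP-D3(BJ)/def2-SVP as the reference, ωB97X-D/def2-SVP//B3LYP-D3(BJ)/def2-SVP gives a barrier, counted from the reactant at its lowest located minimum, that is 4.3 kcal/mol higher, in electronic energy in the gas phase.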